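Two bonds have to change in `C/[N:5]=[CH:1]/[O:4][c:2]1ccc(C2CCC2)cn1>>C[N:5]([CH:1]=[O:4])[c:2]1ccc(C2CCC2)cn1`: C2-N5 has to form and C2-O4 has to break. C2 is a carbon of a six-membered ring, bonded to the ring nitrogen. The cyclobutyl group stands on the ring carbon opposite C2, and I leave it aside. O4-C1 rises to a double bond. C1-N5 drops to a single bond. N5 keeps its methyl group and C1 keeps its hydrogen.

As drawn, from left to right, this step is a Chapman rearrangement.

I have one saddle point to ask about, with a minimum on each side. All three structures were optimised at B3LYP-D3(BJ)/def2-SVP, in the gas phase. Every other level is a single point on those optimised structures. How high is the saddle point at the level that found it? What does each other level give for it? And how far does each value stand from the first one?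

Unless the sentence names something else, read every energy as electronic energy at B3LYP-D3(BJ)/def2-SVP in the gas phase and every barrier as measured from the reactant at its lowest located minimum.

I begin at the geometry's own level, and the calculation puts the step at a 41.1 kcal/mol barrier at B3LYP-D3(BJ)/def2-SVP in the gas phase, in electronic energy, above the reactant at its lowest located minimum. Next in my line comes a 41.4 kcal/mol barrier at B3LYP/def2-SVP//B3LYP-D3(BJ)/def2-SVP in the gas phase, in electronic energy, above the reactant at its lowest located minimum. I stay with this family of names and write down a 40.3 kcal/mol barrier at B3LYP-D3(BJ)/def2-TZVP//B3LYP-D3(BJ)/def2-SVP in the gas phase, in electronic energy, above the reactant at its lowest located minimum. Now another functional by name: the step has a 45.1 kcal/mol barrier at M06-2X/6-31G(d)//B3LYP-D3(BJ)/def2-SVP in the gas phase, in electronic energy, above the reactant at its lowest located minimum. The third name brings a 41.1 kcal/mol barrier at ωB97X-D/6-311+G(d,p)//B3LYP-D3(BJ)/def2-SVP in the gas phase, in electronic energy, above the reactant at its lowest located minimum. Its second basis set brings a 41.6 kcal/mol barrier at ωB97X-D/def2-TZVP//B3LYP-D3(BJ)/def2-SVP in the gas phase, in electronic energy, above the reactant at its lowest located minimum.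

Now the far end of the step, the product. I take the levels in the same line. The geometry's own level has a -24.1 kcal/mol reaction energy at B3LYP-D3(BJ)/def2-SVP in the gas phase, in electronic energy, between the reactant and the product, each at its lowest located minimum. Then I note a -22.5 kcal/mol reaction energy at B3LYP/def2-SVP//B3LYP-D3(BJ)/def2-SVP in the gas phase, in electronic energy, between the reactant and the product, each at its lowest located minimum. After that stands a -22.5 kcal/mol reaction energy at B3LYP-D3(BJ)/def2-TZVP//B3LYP-D3(BJ)/def2-SVP in the gas phase, in electronic energy, between the reactant and the product, each at its lowest located minimum. The next name brings a -21.6 kcal/mol reaction energy at M06-2X/6-31G(d)//B3LYP-D3(BJ)/def2-SVP in the gas phase, in electronic energy, between the reactant and the product, each at its lowest located minimum. Then I write a -24.6 kcal/mol reaction energy at ωB97X-D/6-311+G(d,p)//B3LYP-D3(BJ)/def2-SVP in the gas phase, in electronic energy, between the reactant and the product, each at its lowest located minimum. The line of product values closes with a -23.4 kcal/mol reaction energy at ωB97X-D/def2-TZVP//B3LYP-D3(BJ)/def2-SVP in the gas phase, in electronic energy, between the reactant and the product, each at its lowest located minimum.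

Back to the saddle point, and to the distance of each barrier from the first one, in the same order. I open with this: set against B3LYP-D3(BJ)/def2-SVP, B3LYP/def2-SVP//B3LYP-D3(BJ)/def2-SVP moves the barrier, counted from the reactant at its lowest located minimum, by 0.3 kcal/mol: the two values count as about the same; both barriers are in electronic energy in the gas phase. On to the next entry: set against B3LYP-D3(BJ)/def2-SVP, B3LYP-D3(BJ)/def2-TZVP//B3LYP-D3(BJ)/def2-SVP moves the barrier, counted from the reactant at its lowest located minimum, by 0.8 kcal/mol: the two values count as about the same; both barriers are in electronic energy in the gas phase. The third entry is a new name: set against B3LYP-D3(BJ)/def2-SVP, M06-2X/6-31G(d)//B3LYP-D3(BJ)/def2-SVP raises the barrier, counted from the reactant at its lowest located minimum, by 4.0 kcal/mol; both barriers are in electronic energy in the gas phase. I carry on down the line: set against B3LYP-D3(BJ)/def2-SVP, ωB97X-D/6-311+G(d,p)//B3LYP-D3(BJ)/def2-SVP moves the barrier, counted from the reactant at its lowest located minimum, by 0.0 kcal/mol: the two values count as about the same; both barriers are in electronic energy in the gas phase. My line ends here: set against B3LYP-D3(BJ)/def2-SVP, ωB97X-D/def2-TZVP//B3LYP-D3(BJ)/def2-SVP moves the barrier, counted from the reactant at its lowest located minimum, by 0.5 kcal/mol: the two values count as about the same; both barriers are in electronic energy in the gas phase.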